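Groups at the reacting atoms first, read straight off the drawing: `FC(F)/[CH:7]=[CH:4]/[O:2][CH2:3][C:6]#[CH:8]>>FC(F)[C@@H:7]([CH:8]=[C:6]=[CH2:3])[CH:4]=[O:2]`. C7 is an alkene carbon and carries one hydrogen and a difluoromethyl group. Note where the fluorines are: both sit on the carbon next to C7, one atom outside the reacting set. C7's double-bond partner C4 carries one hydrogen and O2, which makes the reactant an enol ether. O2 links on to C3, a plain methylene. C3 is attached to C6, the inner carbon of a terminal alkyne, and C6 has no hydrogen of its own. C8, the alkyne end, carries one hydrogen and no other group. Neither molecule as drawn contains a ring: the reactant is an open chain, running C7, C4, O2, C3, C6, C8, with the difluoromethyl group as its one substituent.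

The product is an aldehyde with C4 as its carbonyl carbon and O2 as its oxygen. C7 now stands next to that carbonyl and holds four different groups: hydrogen, difluoromethyl, C4 and C8. The drawing gives it one definite configuration. C8, C6 and C3 make up the allene, with C6 in the middle, C8 bonded to C7 and C3 as the methylene end.

The step drawn here, read from left to right, is a propargyl Claisen-type [3,3]-sigmatropic rearrangement to an allene.

My account of the step, walking along the chain. The two ends of the chain meet: C7-C8 forms, a new carbon-carbon bond. The middle bond of the chain goes: O2-C3 breaks. One bond forms and one breaks, and the four bonds in between shift their order. C7-C4 drops to a single bond. C4-O2 rises to a double bond. C3-C6 rises to a double bond. C6-C8 goes from triple to double. Hydrogens stay where they are: C7, C4 and C8 keep one each and C3 keeps its two. The difluoromethyl group stays on C7 throughout. At the saddle point the reacting atoms form a ring of six atoms, closed by the partial C7-C8 contact and still held by the partial O2-C3 bond.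

How far a bond has come means the share that it has made of its change in Wiberg bond order between the path's two ends; energies are electronic, at B3LYP-D3(BJ)/def2-SVP, in the gas phase, counted from the minimum at the reactant end of the path. The step has a barrier of 25.8 kcal/mol and a reaction energy of -24.3 kcal/mol. At the saddle point C7-C8 measures 2.18 Å (bond order 0.33) and O2-C3 measures 1.80 Å (bond order 0.52). There the two forming and breaking bonds have come 39% of their way on the mean; in its class, 206 steps computed alike, the median is 39% and eight of ten lie between 35% and 40%: this step lies at that median. Up to a reaction energy of -23.6 kcal/mol, their median, these steps make up the more downhill half, with saddle points at a median of 38%; the other half at 40%: in this class the bonds have come less far at the saddle points of the more downhill steps; this step is of the more downhill half. Its class beside two others computed alike, in the order of their median reaction energies; each gives that median and the median of how far the bonds have come at the saddle points: 105 steps of the kind a 1,3-dipolar cycloaddition of a carbonyl oxide to an alkene: -52.4 kcal/mol, 21%; this step's own class, 206 steps: -23.6 kcal/mol, 39%; 648 steps of the kind a [1,5]-sigmatropic hydrogen shift: -1.4 kcal/mol, 49%. On a next step of this step's class allow for 4 points to either side of the class's median: eight of ten or more of its steps lie within that; less far the more downhill that next step is.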